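The reaction as drawn for the oxazol-2-yl member is `CCC[NH2+:6][BH3-:8].c1coc([CH:2]=[O:9])n1>>CCC[NH:6][BH2:8].c1coc([CH2:2][OH:9])n1`. In the amine-borane `[BH3-:8][NH2+:6]CCC`, H6 sits on N6 and H8 on B8, and N6 and B8 are bonded to each other. The aldehyde carbon C2 is double-bonded to O9 and bears one ring. H8-C2 and H6-O9 form, while B8-H8 and H6-N6 break. In this member the ring on C2 is a five-membered oxazol-2-yl group, joined through the ring carbon that stands between ring oxygen and ring nitrogen. The second member, `CCC[NH2+:6][BH3-:8].C1COC([CH:2]=[O:9])O1>>CCC[NH:6][BH2:8].C1COC([CH2:2][OH:9])O1`, differs in that group alone: a saturated five-membered 1,3-dioxolan-2-yl ring, joined through the carbon that bears both ring oxygens. The change sits on C2, which takes up H8, and next to O9, which takes up H6.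

The forecaster reasoned that the oxazol-2-yl ring would draw electron density away from C2 and make that carbon a better acceptor for H8. The forecaster thought that this ring would spread the negative charge building on the carbonyl fragment. The 1,3-dioxolan-2-yl group was thought to withdraw only through its two oxygens. The forecaster assumed that conjugation would settle the starting aldehyde somewhat and offset part of this activation. The forecaster concluded that the oxazol-2-yl member would have the lower barrier, and it guessed a size for the gap.

The setting, unless another is named: electronic energy, ωB97M-V/def2-TZVP//B3LYP-D3(BJ)/def2-SVP, the gas phase, with a barrier measured from the separated molecules. On the direction of the effect, the blind forecast that the oxazol-2-yl member would have the lower barrier does not hold: the barrier in electronic energy above the separated molecules at ωB97M-V/def2-TZVP//B3LYP-D3(BJ)/def2-SVP in the gas phase for the oxazol-2-yl member, 4.3 kcal/mol, is higher than that for the 1,3-dioxolan-2-yl member, 0.2 kcal/mol. As for its size, the blind forecast of 2.0 kcal/mol for the gap by which the oxazol-2-yl member would lie below the other, both barriers taken in electronic energy above the separated molecules at ωB97M-V/def2-TZVP//B3LYP-D3(BJ)/def2-SVP in the gas phase, came out 6.1 kcal/mol too large. In the calculation, the barrier in electronic energy above the separated molecules at ωB97M-V/def2-TZVP//B3LYP-D3(BJ)/def2-SVP in the gas phase of the oxazol-2-yl member lies 4.1 kcal/mol above that of the 1,3-dioxolan-2-yl member.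

What remains is the pair of transition states, taken bond by bond. The bond orders are of Wiberg's kind, in the IAO basis, at B3LYP-D3(BJ)/def2-SVP. The group stands on C2. The bonds to ask about next are H8-C2 and B8-H8, the two that carry H8. The two members are about the same in the H8-C2 distance, the B8-H8 distance and the synchronicity, all at the transition state. At the transition state of the oxazol-2-yl member, B8-H8 and H8-C2 are about equally far along, and at the transition state of the 1,3-dioxolan-2-yl member, B8-H8 and H8-C2 are about equally far along.

Attention then moves to O9, next to the varied group, and to the transfer of H6 from N6. H6-O9 at the transition state of the oxazol-2-yl member, 1.37 Å, is shorter than that bond at the transition state of the 1,3-dioxolan-2-yl member, 1.43 Å. On the nitrogen side, H6-N6 at the transition state of the 1,3-dioxolan-2-yl member, 1.11 Å, is shorter than that bond at the transition state of the oxazol-2-yl member, 1.15 Å. Measured by bond order, at the transition state of the oxazol-2-yl member, H6-O9 and H6-N6 are about equally far along, and H6-O9 and H6-N6 are about equally far along at the transition state of the 1,3-dioxolan-2-yl member. Between the two transfers, H8-C2 is further along than H6-O9 at the transition state of the oxazol-2-yl member, and at the transition state of the 1,3-dioxolan-2-yl member, H8-C2 is further along than H6-O9.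

The mean share of their change in bond order that the four forming and breaking bonds have made at the transition state of the oxazol-2-yl member, 41%, is larger than that at the transition state of the 1,3-dioxolan-2-yl member, 35%. On the position of each saddle point, the transition state of the oxazol-2-yl member is central, and the transition state of the 1,3-dioxolan-2-yl member is early. Where the step ends is the next matter: the reaction energy in electronic energy between the separate, relaxed molecules of the two sides at ωB97M-V/def2-TZVP//B3LYP-D3(BJ)/def2-SVP in the gas phase for the oxazol-2-yl member, -24.6 kcal/mol, is higher than that for the 1,3-dioxolan-2-yl member, -27.2 kcal/mol. For a second reading of the same pair, the barrier in electronic energy above the separated molecules at B3LYP-D3(BJ)/def2-SVP in the gas phase for the oxazol-2-yl member, -2.5 kcal/mol, is higher than that for the 1,3-dioxolan-2-yl member, -8.4 kcal/mol.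

Does the H6-O9 distance at the transition state go along with the barrier in this pair?

In this pair the lower barrier in electronic energy above the separated molecules at ωB97M-V/def2-TZVP//B3LYP-D3(BJ)/def2-SVP in the gas phase goes with the longer H6-O9 distance at the transition state.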